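Start at the reactant end of the path, where every bond still stands as drawn. Here is the change as drawn, with labels on the reacting atoms: `C1C[N+:6]([O-:3])=[CH:5]C1.C1COC([C:7]#[CH:2])O1>>C1C[N:6]2[O:3][C:7](C3OCCO3)=[CH:2][C@H:5]2C1`. As drawn, from left to right, this step is a 1,3-dipolar cycloaddition of a nitrone to an alkyne.

Take the nitrone, the molecule on the left. Its ring has five members. N6 carries the positive formal charge, O3 is bonded to N6 and carries the negative one, and C5 is joined to N6 by a double bond. Now the alkyne, on the right of the plus sign. C2 is one end of the triple bond and bears a hydrogen, and C7 is the other end. The substituent on C7 is a ring holding two oxygen atoms.

Now compare the two sides. C5 ends up bonded to C2, and O3 to C7, so two bonds form, C5-C2 and O3-C7. C5-N6 drops to a single bond. C2-C7 is drawn triple on the left and double on the right. The formal charges on N6 and O3 are gone from the drawing. The ring on C7 is drawn alike on both sides. The product as drawn has a new five-membered ring, fused to the old one.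

To follow the path you need two conventions. What follows is electronic energy at B3LYP-D3(BJ)/def2-SVP in the gas phase, with each barrier counted from the complex of the two partners, wherever nothing else is named. By bond order is meant the Wiberg bond order in the IAO basis, by charge the IAO charge.

Keep your eye on two pairs of atoms, C5 with C2 and O3 with C7. Once 3% of the stretch of the path in which the bonds change lies behind, the electronic energy at B3LYP-D3(BJ)/def2-SVP in the gas phase has come to 8.5 kcal/mol above the complex of the two partners; C5-C2 measures 2.66 Å (bond order 0.06), O3-C7 measures 2.49 Å (0.06).

Where does the transition state lie? 42% of the stretch of the path in which the bonds change lies before the transition state. And how high is it? In the calculation the climb there comes out as a 16.4 kcal/mol barrier in electronic energy above the complex of the two partners at B3LYP-D3(BJ)/def2-SVP in the gas phase. Beside that stands a 17.9 kcal/mol barrier in electronic energy above the complex of the two partners at ωB97M-V/def2-TZVP//B3LYP-D3(BJ)/def2-SVP in the gas phase.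

And how far have the forming bonds come at that point? At the transition state the two forming bonds stand, on average, at 31% of their change in bond order; under 40% counts as early and over 60% as late, so it is early; the per cent of the stretch measures something else, the place on the way. Along the path the bonds change in one stage.

Now go on past the transition state. Look again at C5-C2 and O3-C7. Once 75% of the stretch of the path in which the bonds change lies behind, the electronic energy at B3LYP-D3(BJ)/def2-SVP in the gas phase has come to 2.5 kcal/mol below the complex of the two partners; C5-C2 measures 1.80 Å (bond order 0.81), O3-C7 measures 1.73 Å (0.73). The path goes on beyond the point at 75% of that stretch: the energy there is still 38.9 kcal/mol above the minimum at the product end of the path. The calculation finds a reaction energy that comes to -41.4 kcal/mol in electronic energy between the minima at the two ends of the path at B3LYP-D3(BJ)/def2-SVP in the gas phase.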